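`FC(F)(F)c1cccc[n:5]1.FC(F)(F)[C:9](=[O:1])[O:2][OH:8]`

The trifluoromethyl group stands on the ring carbon next to N5 in the pyridine, and a second trifluoromethyl group stands on the carbonyl carbon C9 of the peracid. The step as drawn is `FC(F)(F)c1cccc[n:5]1.FC(F)(F)[C:9](=[O:1])[O:2][OH:8]>>FC(F)(F)c1cccc[n+:5]1[O-:8].FC(F)(F)[C:9]([OH:1])=[O:2]`.

The step drawn here, read from left to right, is an oxidation of a pyridine at nitrogen to its N-oxide by a peracid.

What are the two molecules on the left? The pyridine `FC(F)(F)c1cccc[n:5]1` has a ring of six atoms, five carbons and one nitrogen. N5 has two ring carbons as neighbours: the one with the trifluoromethyl group and one with a hydrogen. The peracid `[O:1]=[C:9]([O:2][OH:8])C(F)(F)F` is an open chain of atoms. C9 has a double bond to O1 and a single bond to O2, O2 is joined to O8, and O8 ends the chain with H8.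

What are the two molecules on the right? In `[O-:8][n+:5]1ccccc1C(F)(F)F`, O8 is bound to N5 and to nothing else; N5 bears a formal positive charge and O8 a formal negative one. The other product is trifluoroacetic acid, `[O:2]=[C:9]([OH:1])C(F)(F)F`, in which the former H8 sits on O1.

Which bonds are new, and which are gone? Two bonds form, N5-O8 and H8-O1. Two bonds break, O8-O2 and O8-H8. O8 passes from O2 to N5, and H8 passes from O8 to O1.

What becomes of the carbonyl group at C9? C9-O1 drops to a single bond, and O2-C9 rises to a double bond. O1 is the hydroxyl oxygen of the acid, and O2 is its carbonyl oxygen.

One set of geometries, optimised at B3LYP-D3(BJ)/def2-SVP, serves both levels; all energies are electronic energies in the gas phase; reaction energies are differences between the separate, relaxed molecules of the two sides. This step's reaction energy is -26.0 kcal/mol at B3LYP-D3(BJ)/def2-SVP and -20.7 kcal/mol at ωB97M-V/def2-TZVP: a shift of +5.3 kcal/mol. Within the class, over 58 counted steps, the shift has a median of +4.1 kcal/mol, eight of ten from +3.8 kcal/mol to +5.0 kcal/mol; among those counted, this step lies over that span. As to a further step of the class, the class's rule gives that step's reaction energy at ωB97M-V/def2-TZVP as the one at B3LYP-D3(BJ)/def2-SVP plus 4.1 kcal/mol, usually to within 0.9 kcal/mol, as far as that span reaches from the median; it is the shift's spread that the margin measures: how near either level comes to the true value is another matter. Applied to this step, the rule turns -26.0 kcal/mol into -21.9 kcal/mol (plus 4.1 kcal/mol); the calculation at ωB97M-V/def2-TZVP has -20.7 kcal/mol, a gap of 1.2 kcal/mol, outside the margin; without the median shift the two values lie 5.3 kcal/mol apart.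

How often such an estimate holds was counted on some computed cases of the class; for further cases it may hold less often.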